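Start with the drawing: `O=c1o[cH:5][cH:2][cH:8][cH:1]1.CO/[CH:6]=[CH:4]/C#N>>CO[C@@H:6]1[C@@H:1]2C(=O)O[C@@H:5]([CH:2]=[CH:8]2)[C@H:4]1C#N`. Look at what sits on the reacting atoms. In the pyrone ring, C5 is bonded to the ring oxygen and C1 to the carbonyl carbon. On the alkene, C6 carries the methoxy group and C4 the cyano group. What has to change? C1-C6 forms, C5-C4 forms, C8-C2 rises to a double bond, and C1-C8, C2-C5 and C6-C4 each drop to a single bond.

The step drawn here, read from left to right, is a Diels-Alder reaction of a 2-pyrone with an alkene.

What would you expect from these structures? The forecaster reasoned that the ring would lose its delocalization and that this loss should raise the barrier. The forecaster thought the methoxy and cyano groups would polarize the alkene and lower the barrier. The forecaster expected the reaction to run downhill, with two pi bonds turned into two sigma bonds against the lost delocalization and the cost of the bicyclic bridge.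

So how high is the climb? Unless something else is named, an energy here is an electronic energy at ωB97M-V/def2-TZVP on geometries from B3LYP-D3(BJ)/def2-SVP in the gas phase, and a barrier is counted from the separated molecules. The calculation finds a 22.6 kcal/mol barrier in electronic energy above the separated molecules at ωB97M-V/def2-TZVP//B3LYP-D3(BJ)/def2-SVP in the gas phase. The blind forecast of 24.0 kcal/mol for the barrier in electronic energy above the separated molecules at ωB97M-V/def2-TZVP//B3LYP-D3(BJ)/def2-SVP in the gas phase came out 1.4 kcal/mol too high, which counts as a hit.

Now ask where that count starts. The reactant end of the path is a complex of the two partners, and starting there you get a 29.6 kcal/mol barrier in electronic energy above the complex of the two partners at ωB97M-V/def2-TZVP//B3LYP-D3(BJ)/def2-SVP in the gas phase. Counted from the complex of the two partners the barrier in electronic energy at B3LYP-D3(BJ)/def2-SVP in the gas phase is 8.9 kcal/mol higher than counted from the separated molecules. Keep basis-set superposition in mind: with a double-zeta basis, partners that sit close use each other's basis functions, so the complex and the saddle point both come out a few kcal/mol too low relative to the separated molecules.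

Now turn to the method behind the energies. On the geometries optimised at B3LYP-D3(BJ)/def2-SVP, the saddle point's and those of the minima on both sides, the barrier in electronic energy above the separated molecules in the gas phase comes to 18.8 kcal/mol at B3LYP-D3(BJ)/def2-SVP, 29.1 kcal/mol at B3LYP/6-31G(d), 23.1 kcal/mol at B3LYP-D3(BJ)/def2-TZVP, 19.2 kcal/mol at PBE0-D3(BJ)/def2-TZVP and 22.6 kcal/mol at ωB97M-V/def2-TZVP. How far does each entry sit from the opening one in that list? Start with the second entry: going from B3LYP-D3(BJ)/def2-SVP to B3LYP/6-31G(d)//B3LYP-D3(BJ)/def2-SVP, in electronic energy in the gas phase, raises the barrier, counted from the separated molecules, by 10.3 kcal/mol. With the third entry, going from B3LYP-D3(BJ)/def2-SVP to B3LYP-D3(BJ)/def2-TZVP//B3LYP-D3(BJ)/def2-SVP, in electronic energy in the gas phase, raises the barrier, counted from the separated molecules, by 4.3 kcal/mol. And with the fourth, going from B3LYP-D3(BJ)/def2-SVP to PBE0-D3(BJ)/def2-TZVP//B3LYP-D3(BJ)/def2-SVP, in electronic energy in the gas phase, moves the barrier, counted from the separated molecules, by 0.4 kcal/mol, which counts as about the same.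

Where does the step lead? The path closes with a reaction energy in electronic energy between the minima at the two ends of the path at ωB97M-V/def2-TZVP//B3LYP-D3(BJ)/def2-SVP in the gas phase that comes to -15.9 kcal/mol. Its geometries carry a reaction energy in electronic energy between the minima at the two ends of the path at B3LYP-D3(BJ)/def2-SVP in the gas phase that comes to -7.2 kcal/mol. The two sides show a reaction energy in electronic energy between the separate, relaxed molecules of the two sides at ωB97M-V/def2-TZVP//B3LYP-D3(BJ)/def2-SVP in the gas phase that comes to -22.9 kcal/mol. The blind forecast of -19.0 kcal/mol for the reaction energy in electronic energy between the separate, relaxed molecules of the two sides at ωB97M-V/def2-TZVP//B3LYP-D3(BJ)/def2-SVP in the gas phase came out 3.9 kcal/mol too high.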